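`COC(=O)C[N+:1](=[CH2:2])[O-:9].CCS(=O)(=O)[C:5]#[N:7]`

The two bonds we have to make are C2-N7 and O9-C5, and the board carries the step that needs them: `COC(=O)C[N+:1](=[CH2:2])[O-:9].CCS(=O)(=O)[C:5]#[N:7]>>CCS(=O)(=O)[C:5]1=[N:7][CH2:2][N:1](CC(=O)OC)[O:9]1`. As drawn, from left to right, this step is a 1,3-dipolar cycloaddition of a nitrone to a cyano group.

No bond is drawn as broken outright. C2-N1 drops to a single bond, and N7-C5 drops to a double bond. Let us read the partners slowly. On the left, N1 carries three neighbours: the methylene carbon C2 through a double bond, the oxygen O9, and a methylene that leads on to the ester group. N1 bears the formal positive charge and O9 the formal negative one. In the other partner, C5 is the carbon of the cyano group, triple-bonded to N7, and its remaining neighbour is the sulfur of the ethylsulfonyl group. Now walk round the drawn product: we pass C5, N7, C2, N1, O9 and come back to C5, a five-membered ring. C2 is a methylene between N7 and N1 there, C5 keeps its sulfur neighbour, and the formal charges on N1 and O9 are gone.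

We walk the path from the left-hand end, and two conventions go on the board so that we all read the numbers alike. To begin with, unless the sentence names something else, read every energy as electronic energy at B3LYP-D3(BJ)/def2-SVP in the gas phase and every barrier as measured from the complex of the two partners. Also, bond orders are Wiberg bond orders in the IAO basis.

We watch C2-N7 and O9-C5: 49% into the stretch of the path in which the bonds change, the electronic energy at B3LYP-D3(BJ)/def2-SVP in the gas phase stands at 10.7 kcal/mol above the complex of the two partners; C2-N7 is 2.11 Å long (bond order 0.32), O9-C5 is 1.95 Å long (0.37).

Where does the transition state lie? The transition state comes at 55% of the stretch of the path in which the bonds change. The saddle point stands at an 11.0 kcal/mol barrier at B3LYP-D3(BJ)/def2-SVP in the gas phase, in electronic energy, above the complex of the two partners. Beside it we write a 13.2 kcal/mol barrier at ωB97M-V/def2-TZVP//B3LYP-D3(BJ)/def2-SVP in the gas phase, in electronic energy, above the complex of the two partners.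

Of C2-N7 and O9-C5, which has come further at the transition state? At the transition state, O9-C5 and C2-N7 are about equally far along. How far have the two forming bonds come at that point? The two forming bonds have made 38% of their change in bond order at the transition state, on average: by that measure (under 40% early, over 60% late) it is early; where it lies on the way, in per cent of the stretch, is another measure.

And do C2-N7 and O9-C5 change together or one after the other? Along the path C2-N7 and O9-C5 change together. The path runs in one stage.

We look at C2-N7 and O9-C5 once more: 96% into the stretch of the path in which the bonds change, the electronic energy at B3LYP-D3(BJ)/def2-SVP in the gas phase stands at 16.0 kcal/mol below the complex of the two partners; C2-N7 is 1.55 Å long (bond order 0.92), O9-C5 is 1.44 Å long (0.96). The point at 96% of that stretch is not the path's end: its energy stands 7.1 kcal/mol above the minimum at the product end of the path. The calculation gives a -23.1 kcal/mol reaction energy at B3LYP-D3(BJ)/def2-SVP in the gas phase, in electronic energy, between the minima at the two ends of the path.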